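Start with what sits on the reacting atoms. The diazo partner is `C[CH:3]=[N+:7]=[N-:2]`. Its carbon, C3, carries a methyl group and one hydrogen; next to it stands N7, with the formal plus charge, and then the terminal N2, with the formal minus charge. The alkene partner is `C[C:4](C(=O)C(F)(F)F)=[CH2:5]`. One end of its double bond, C5, is a bare methylene end. The other end, C4, carries a methyl group and a ketone carbonyl, and that carbonyl in turn carries a trifluoromethyl group.

As drawn, from left to right, this step is a 1,3-dipolar cycloaddition of a diazo compound to an alkene.

The drawn product is `C[C@H:3]1[N:7]=[N:2][C@@:4](C)(C(=O)C(F)(F)F)[CH2:5]1`, a five-membered ring made of C3, N7, N2, C4 and C5, with no formal charges left. Two bonds form: C3-C5 joins the diazo carbon to the methylene end, and N2-C4 joins the terminal nitrogen to the carbon that bears the ketone. C5-C4 drops to a single bond, and so does C3-N7. The ketone carbonyl, its trifluoromethyl group and both methyl groups stay outside the ring. C3 and C4 are both stereocentres in the drawing.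

Now the path, from the two partners to the ring. Unless the sentence names something else, read every energy as electronic energy at B3LYP-D3(BJ)/def2-SVP in the gas phase and every barrier as measured from the complex of the two partners. The bond orders are of Wiberg's kind, in the IAO basis.

The atoms to watch are C3 and C5 on one side, N2 and C4 on the other. Once 3% of the stretch of the path in which the bonds change lies behind, the electronic energy at B3LYP-D3(BJ)/def2-SVP in the gas phase has come to 3.0 kcal/mol above the complex of the two partners; C3-C5 measures 2.59 Å (bond order 0.11), N2-C4 measures 2.78 Å (0.04).

Where on the way does the transition state lie? The transition state comes at 30% of the stretch of the path in which the bonds change. How high is it? The calculation gives a barrier of 7.3 kcal/mol in electronic energy above the complex of the two partners at B3LYP-D3(BJ)/def2-SVP in the gas phase. Beside it stands a barrier of 9.1 kcal/mol in electronic energy above the complex of the two partners at ωB97M-V/def2-TZVP//B3LYP-D3(BJ)/def2-SVP in the gas phase.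

How far have the two forming bonds come there? At the transition state the two forming bonds stand, on average, at 27% of their change in bond order; under 40% counts as early and over 60% as late, so it is early; the per cent of the stretch measures something else, the place on the way. Which of C3-C5 and N2-C4 has come further at that point? At the transition state, N2-C4 is less advanced than C3-C5. And along the whole stretch, do the two bonds change together or one after the other? Along the path C3-C5 changes before N2-C4. At what place on the way is each of them half changed? C3-C5 is half changed at 37% of the stretch of the path in which the bonds change, and N2-C4 is half changed at 67% of that stretch. Along the path the bonds change in one stage.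

Back to C3-C5 and N2-C4, now in the ring being built. Once 97% of the stretch of the path in which the bonds change lies behind, the electronic energy at B3LYP-D3(BJ)/def2-SVP in the gas phase has come to 21.6 kcal/mol below the complex of the two partners; C3-C5 measures 1.55 Å (bond order 0.97), N2-C4 measures 1.70 Å (0.79). The point at 97% of that stretch is not the path's end: its energy stands 3.3 kcal/mol above the minimum at the product end of the path. For the whole step, the calculation has a reaction energy of -24.9 kcal/mol in electronic energy between the minima at the two ends of the path at B3LYP-D3(BJ)/def2-SVP in the gas phase. With the geometries unchanged, a better level, ωB97M-V/def2-TZVP, gives this step a reaction energy of -33.2 kcal/mol.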